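`O=C1CC[N+:3](=[CH2:6])[N-:8]1.CO/[CH:1]=[CH:5]/C>>CO[C@@H:1]1[CH2:6][N:3]2CCC(=O)[N:8]2[C@H:5]1C`

`O=C1CC[N+:3](=[CH2:6])[N-:8]1.C/[CH:5]=[CH:1]/CO>>C[C@H:5]1[N:8]2C(=O)CC[N:3]2[CH2:6][C@@H:1]1CO`

Each of the two reactions drawn here, read from left to right, is a 1,3-dipolar cycloaddition of an azomethine imine to an alkene.

The methoxy member and the hydroxymethyl member share one azomethine imine: a five-membered ring of two neighbouring nitrogens, a carbonyl carbon and two methylene carbons. Outside that ring sits a methylene end, C6, double-bonded to the positively charged N3, while the negatively charged N8 stands next to the carbonyl. Each alkene partner is drawn trans, with C1 double-bonded to C5 and a methyl group on C5. The bond changes read alike for both members: a new bond C6-C1 forms, a new bond N8-C5 forms, C6-N3 drops to a single bond, and C1-C5 drops to a single bond. The formal charges on the nitrogens are gone in the product. The one change is the group on C1, an atom that gains a bond. In the methoxy member, the oxygen of that group sits directly on C1. In the hydroxymethyl member, a methylene carbon stands between C1 and the hydroxyl oxygen. Each product is a neutral bicycle of two five-membered rings sharing the nitrogen-nitrogen bond, with the carbonyl kept. The new ring carries the methyl group and, next to it, the methoxy or hydroxymethyl group.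

Each structure is the one optimised in the gas phase, with the solvent model added by a single-point calculation; all barriers here are electronic energies from one level, B3LYP-D3(BJ)/def2-SVP; either member's barrier starts from the separated molecules; gaps of 1.0 kcal/mol or less are left uncalled.

The methoxy member's barrier stands at 7.8 kcal/mol and the hydroxymethyl member's at 3.2 kcal/mol in the gas phase, a gap of 4.6 kcal/mol with the hydroxymethyl member as the lower.

In a conductor-like polarizable continuum model of acetonitrile one finds a barrier of 13.5 kcal/mol for the methoxy member and of 8.6 kcal/mol for the hydroxymethyl member: the hydroxymethyl member has the lower barrier, by 4.9 kcal/mol.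

The barriers move by +5.7 kcal/mol for the methoxy member and by +5.4 kcal/mol for the hydroxymethyl member between the gas phase and the conductor-like model of acetonitrile; the gap, the hydroxymethyl member's barrier less the methoxy member's, goes from -4.6 kcal/mol to -4.9 kcal/mol: a move of 0.3 kcal/mol.

With 105 pairs of 134 reactions of this class counted, a single barrier moves by a median of 4.1 kcal/mol, the gap of a pair by a median of 0.8 kcal/mol, signs left aside; eight of ten gaps stay within 1.4 kcal/mol; of the 79 pairs whose gap is called in the gas phase, the order in the conductor-like model of acetonitrile is the same in 64, the reverse in none and too close to call in 15; the class's count takes in this pair too.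

With a further pair of the class in view, the gap in the gas phase stands for the gap in the conductor-like model of acetonitrile, give or take 1.4 kcal/mol in eight cases of ten; a barrier by itself moves by 4.1 kcal/mol in the median, at least twice as far as a gap (0.8 kcal/mol); these numbers leave aside how near the continuum model comes to the truth.

The gap of this pair moves by 0.3 kcal/mol, which lies within the 1.4 kcal/mol that covers eight cases of ten; and the order stands: the lower barrier is the hydroxymethyl member's in the gas phase and in the conductor-like model of acetonitrile.

How often such an estimate holds was counted on some computed cases of the class; for further cases it may hold less often.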